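Student: How high is the barrier for this molecule to lose dinitrogen, and is there one single number for it?

Tutor: Start with the drawing, `COC[C@]1(C)C[C@:2]2(C)[N:7]=[N:6][C@H:1]1[N:9]=[N:4]2`. C1 and C2 are the two bridgeheads of a bicycle. C1 carries a hydrogen, and next to it stands a quaternary carbon with a methyl and a methoxymethyl group. C2 carries a methyl group and is joined to a methylene, which closes the third bridge to that quaternary carbon. The other two bridges are azo units, N4-N9 and N6-N7. In this step C2-N4 breaks and N9-C1 breaks, so N4-N9 leaves as dinitrogen. C2-N7 and C1-N6 each rise to a double bond, N4-N9 rises to a triple bond, and N6-N7 drops to a single bond. What remains is the six-membered ring `COC[C@@]1(C)C=NN=C(C)C1`.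

From these structures one would expect an allowed retro-cycloaddition with no diradical on the way. The forecaster reasoned that the two short azo bridges should make the extrusion easier than in an all-carbon cage. Against this, the forecaster reasoned that both carbon-nitrogen bonds would need to stretch before the triple bond and the conjugated ring were developed, and that this should cost energy. For the overall reaction, dinitrogen and the conjugated ring should both favour the products, and release of the cage should add to that.

Before any value, one convention: unless something else is named, an energy here is an electronic energy at ωB97M-V/def2-TZVP on geometries from B3LYP-D3(BJ)/def2-SVP in the gas phase, and a barrier is counted from the reactant at its lowest located minimum. For the loss of dinitrogen the calculation gives a 12.7 kcal/mol barrier in electronic energy above the reactant at its lowest located minimum at ωB97M-V/def2-TZVP//B3LYP-D3(BJ)/def2-SVP in the gas phase. The blind forecast of 27.0 kcal/mol for the barrier in electronic energy above the reactant at its lowest located minimum at ωB97M-V/def2-TZVP//B3LYP-D3(BJ)/def2-SVP in the gas phase came out 14.3 kcal/mol too high.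

That answers the first part of your question, and the same saddle point carries further values. Zero-point energy is the energy of vibration that a molecule keeps even in its lowest vibrational state. With that term included, the calculation arrives at a 10.8 kcal/mol barrier in electronic energy with zero-point energy above the reactant at its lowest located minimum at ωB97M-V/def2-TZVP//B3LYP-D3(BJ)/def2-SVP in the gas phase. Enthalpy is the next kind of energy, and there the saddle point comes with an 11.1 kcal/mol barrier in enthalpy above the reactant at its lowest located minimum at ωB97M-V/def2-TZVP//B3LYP-D3(BJ)/def2-SVP in the gas phase. Turning to free energy, the step has a 10.5 kcal/mol barrier in free energy (harmonic, 1 atm) above the reactant at its lowest located minimum at ωB97M-V/def2-TZVP//B3LYP-D3(BJ)/def2-SVP in the gas phase. The treatment of the low modes is the next choice: going from electronic energy to free energy (low modes after Grimme, 1 atm) at B3LYP-D3(BJ)/def2-SVP in the gas phase lowers the barrier, counted from the reactant at its lowest located minimum, by 2.2 kcal/mol. The standard state remains, and there the calculation arrives at a 10.5 kcal/mol barrier in free energy (harmonic, 1 M) above the reactant at its lowest located minimum at ωB97M-V/def2-TZVP//B3LYP-D3(BJ)/def2-SVP in the gas phase.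

Now look at the far side of the step, with the ring and dinitrogen apart, where the calculation has a -36.0 kcal/mol reaction energy in electronic energy between the separate, relaxed molecules of the two sides at ωB97M-V/def2-TZVP//B3LYP-D3(BJ)/def2-SVP in the gas phase. The blind forecast of -38.0 kcal/mol for the reaction energy in electronic energy between the separate, relaxed molecules of the two sides at ωB97M-V/def2-TZVP//B3LYP-D3(BJ)/def2-SVP in the gas phase came out 2.0 kcal/mol too low, which counts as a hit.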